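Which bonds change in `Clc1cccc(/[CH:8]=[CH:1]/[CH2:2][B:9]2OCCO2)c1>>Clc1cccc([C@@H:8]([CH:1]=[CH2:2])[B:9]2OCCO2)c1`, and how high is the barrier?

B9-C2 has to break and B9-C8 has to form, which makes one bond broken and one bond made, both at the boron atom B9. Two further bonds change in the same step: C2-C1 rises to a double bond and C1-C8 drops to a single bond.

Take it slowly and read the left side of the arrow. C8 carries the aryl ring and one hydrogen, and a double bond joins it to C1. C1 has one hydrogen and a single bond to C2. C2 is a methylene carbon, and it holds boron.

Now read the right side. C8 holds the aryl ring, one hydrogen, C1 and B9, four different groups, and the drawing gives it one definite configuration. C1 keeps its hydrogen, and C2 has become the methylene end of a terminal vinyl group. Count the hydrogens: C8 has one, C1 has one and C2 has two on both sides, so no hydrogen moves, and the two structures are isomers.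

Boron leaves one end of the three-carbon chain and arrives at the other end. On the left the double bond stands directly on the aryl ring; on the right one carbon separates it from that ring. Boron has three bonds on both sides, two to oxygen and one to carbon, and no atom bears a formal charge. The dioxaborolane ring has five members and comes through unchanged. The aryl ring has six, with chlorine meta to the chain, and it is untouched as well.

How high, then, is the pass between these two structures?

Each number in a solvent rests on single points at the gas-phase geometries, in electronic energy at B3LYP-D3(BJ)/def2-SVP, and is set against the gas phase; the barrier is counted from the minimum at the reactant end of the path; up to 0.5 kcal/mol counts as about the same.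

For the passage of B9 from C2 to C8, the calculation finds a barrier of 41.9 kcal/mol in the gas phase.

In acetonitrile the conductor-like model leaves the barrier unchanged to the tenth of a kcal/mol and SMD raises it by 0.5 kcal/mol: both count as about the same as in the gas phase.

C8, C1 and C2 are the three carbons of the chain that joins the two positions of boron.

In toluene the conductor-like model leaves the barrier unchanged to the tenth of a kcal/mol and SMD raises it by 0.5 kcal/mol: both count as about the same as in the gas phase.

In the conductor-like model the barrier comes out about the same in acetonitrile and in toluene: 0.0 kcal/mol apart.

The chlorine and the two ring oxygens stand outside the list of changing bonds.

By charge is meant the IAO charge.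

The labelled atoms as drawn are the boron atom B9 and the chain carbons C8, C1 and C2: B9-C8 forms, B9-C2 breaks, C2-C1 rises to a double bond and C1-C8 drops to a single bond.

Signs aside, the labelled atoms bear about as much charge at the transition state as at the reactant end of the path.

Take 100 steps computed alike whose labelled atoms bear about as much charge, signs aside, at the transition state: acetonitrile in the conductor-like model lowers the barrier in 46 of them, leaves it about the same in 36 and raises it in 18; this step is among the 36 with about the same barrier; in SMD acetonitrile leaves this step's barrier about the same.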